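Look first at what sits around the reacting atoms in `c1cncc(/[C:10]([CH:9]=[CH2:8])=[CH:3]/[CH:5]=[CH:2]\[CH3:6])c1`. C10 carries a pyridyl ring and a vinyl group, made up of C9 and C8, and C10 is double-bonded to C3. From C3 the chain runs on through C5 to C2, with a double bond between C5 and C2, and C2 ends in the methyl carbon C6. H6 is one of the three hydrogens on that methyl group. So the hydrogen to be moved stands at one end of a conjugated chain, and C10 with its two groups stands toward the other.

Two places can take H6. The one-five hydrogen shift carries it to C10 itself: `C=C/[C:10](c1cccnc1)=[CH:3]\[CH:5]=[CH:2]/[CH3:6]>>C=C[C@H:10](c1cccnc1)/[CH:3]=[CH:5]\[CH:2]=[CH2:6]`. Here H6-C6 breaks and H6-C10 forms. C6-C2 and C5-C3 rise to double bonds, while C2-C5 and C3-C10 drop to single bonds. C10 ends up a saturated carbon bearing the former H6, the pyridyl ring, the vinyl group and the diene chain.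

The one-seven hydrogen shift carries H6 to C8, the terminal carbon of the vinyl group: `c1cncc(/[C:10]([CH:9]=[CH2:8])=[CH:3]/[CH:5]=[CH:2]\[CH3:6])c1>>c1cncc([C:10](=[CH:9]/[CH3:8])/[CH:3]=[CH:5]\[CH:2]=[CH2:6])c1`. H6-C6 breaks here as well, and H6-C8 forms. C6-C2 and C5-C3 rise to double bonds and C2-C5 and C3-C10 drop to single bonds on this path too. On top of that, C10-C9 rises to a double bond and C9-C8 drops to a single bond. C8 becomes a methyl group, and C10 keeps a double bond, now to C9, with the pyridyl ring still on it.

What should one make of this from the structures alone? The forecaster reasoned that the one-five shift would make C10 a saturated centre and would cut the vinyl and pyridyl groups off from the diene. It reasoned that the product would be less stabilized than the starting material, and that the transition state would inherit part of that cost. The forecaster pictured a helical arrangement for the one-seven shift, one that the longer chain would accommodate easily. It reasoned that C8 would be an open terminal carbon to receive H6. It thought that the transition state would already share in the extended conjugation of the product. The forecaster expected that the one-seven hydrogen shift would lie below the one-five hydrogen shift, and it guessed a figure for the gap.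

Unless the sentence names something else, read every energy as electronic energy at ωB97M-V/def2-TZVP on geometries from B3LYP-D3(BJ)/def2-SVP in the gas phase and every barrier as measured from the reactant at its lowest located minimum. Turning to the two barriers, the blind forecast that the one-seven hydrogen shift to EZ-alkenes path would have the lower barrier holds: the barrier in electronic energy above the reactant at its lowest located minimum at ωB97M-V/def2-TZVP//B3LYP-D3(BJ)/def2-SVP in the gas phase on the one-seven hydrogen shift to EZ-alkenes path, 27.6 kcal/mol, is lower than that on the one-five hydrogen shift to Z-alkene path, 42.5 kcal/mol. The blind forecast of 12.0 kcal/mol for the gap by which the one-seven hydrogen shift to EZ-alkenes path would lie below the other, both barriers taken in electronic energy above the reactant at its lowest located minimum at ωB97M-V/def2-TZVP//B3LYP-D3(BJ)/def2-SVP in the gas phase, came out 2.9 kcal/mol too small.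

Side by side, the barrier in electronic energy above the reactant at its lowest located minimum at ωB97M-V/def2-TZVP//B3LYP-D3(BJ)/def2-SVP in the gas phase of the one-seven hydrogen shift to EZ-alkenes path lies 14.9 kcal/mol below that of the one-five hydrogen shift to Z-alkene path, and the one-seven hydrogen shift to EZ-alkenes path is favoured over the one-five hydrogen shift to Z-alkene path, of the paths computed. The barrier in electronic energy above the reactant at its lowest located minimum at B3LYP-D3(BJ)/def2-SVP in the gas phase on the one-five hydrogen shift to Z-alkene path, 40.9 kcal/mol, is higher than that on the one-seven hydrogen shift to EZ-alkenes path, 21.6 kcal/mol.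

Now the two products against the reactant. The reaction energy in electronic energy between the reactant and the product, each at its lowest located minimum at ωB97M-V/def2-TZVP//B3LYP-D3(BJ)/def2-SVP in the gas phase on the one-five hydrogen shift to Z-alkene path, 7.1 kcal/mol, is higher than that on the one-seven hydrogen shift to EZ-alkenes path, 0.8 kcal/mol.

Next come the transition states and the bonds to H6. The bond orders are of Wiberg's kind, in the IAO basis and the charges are IAO charges, at B3LYP-D3(BJ)/def2-SVP. The transition state is central in both paths. The moving hydrogen shows lengths of 1.45 Å for H6-C10 and 1.44 Å for H6-C6 at the transition state of the one-five hydrogen shift to Z-alkene path. Its counterpart shows lengths of 1.37 Å for H6-C8 and 1.37 Å for H6-C6 at the transition state of the one-seven hydrogen shift to EZ-alkenes path, and H6-C6 and H6-C8 are about equally far along at the transition state of the one-seven hydrogen shift to EZ-alkenes path.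

Both paths break H6-C6, and that bond can be read across them. H6-C6 at the transition state of the one-seven hydrogen shift to EZ-alkenes path, 1.37 Å, is shorter than that bond at the transition state of the one-five hydrogen shift to Z-alkene path, 1.44 Å. On charge, the two paths are about the same in the charge on H6 and the charge on C6, all at the transition state.

Does the barrier go along with the H6-C6 distance at the transition state?

In this pair the lower barrier in electronic energy above the reactant at its lowest located minimum at ωB97M-V/def2-TZVP//B3LYP-D3(BJ)/def2-SVP in the gas phase goes with the shorter H6-C6 distance at the transition state.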